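Look at what sits next to the reacting atoms in the step as drawn: a carbon with two methoxy groups on one molecule, a trifluoromethyl group on the other: `COC(OC)[C:4]#[N+:5][S-:1].FC(F)(F)[C:6]#[CH:8]>>COC(OC)[c:4]1[n:5][s:1][cH:8][c:6]1C(F)(F)F`. The step drawn here, read from left to right, is a 1,3-dipolar cycloaddition of a nitrile sulfide to an alkyne.

The left-hand molecule is a short chain. C4 carries the carbon with the two methoxy groups, and that carbon also holds one hydrogen. That end of the molecule is a dimethyl acetal. C4 is triple-bonded to N5, and N5 is singly bonded to S1. N5 has a formal plus charge, S1 has a formal minus charge, and S1 carries nothing else. In the other molecule, C6 bears the trifluoromethyl group, C8 bears one hydrogen, and the two carbons are joined by a triple bond.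

Two bonds form, and both run between the two molecules. The new bond C4-C6 joins the carbon bearing the acetal group to the carbon bearing the trifluoromethyl group. The new bond S1-C8 joins the sulfur to the carbon bearing the hydrogen. As drawn, the two substituted carbons meet, and the sulfur meets the hydrogen-bearing carbon. No bond breaks outright. C4-N5 and C6-C8 are triple bonds on the left and ring bonds on the right. None of the bonds to the methoxy groups or to the fluorines changes in the drawing.

The product is a five-membered ring, an isothiazole, with nitrogen and sulfur side by side and no formal charges. The acetal carbon and the trifluoromethyl group stand on neighbouring ring carbons, and the ring carbon bonded to sulfur bears the hydrogen.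

Geometries from B3LYP-D3(BJ)/def2-SVP; on them electronic energies in the gas phase, barriers from the complex of the two partners. Counted from the separated molecules this step's barrier at B3LYP-D3(BJ)/def2-SVP is 0.1 kcal/mol: the two first bind to a complex 9.7 kcal/mol below them, and it is from that complex that the climb to the saddle point starts; so the barriers here count from it. One caution: in a basis of this size each partner borrows the other's basis functions once the two are close, which lowers the complex and the transition state by a few kcal/mol against the separated molecules (basis-set superposition).

+2.7 kcal/mol: by so much this step's barrier moves from B3LYP-D3(BJ)/def2-SVP, 9.8 kcal/mol, to ωB97M-V/def2-TZVP, 12.5 kcal/mol. Of its class 363 steps are computed alike: for them that move has a median of +2.1 kcal/mol, and eight of ten lie between +0.8 kcal/mol and +3.1 kcal/mol: this step lies inside that span. For a next step of this class computed alike: add the class's median to the barrier at B3LYP-D3(BJ)/def2-SVP and allow for 1.3 kcal/mol: in eight of ten or more of these steps the sum lay that near the barrier at ωB97M-V/def2-TZVP. For this step too the sum came within the allowance: 11.9 kcal/mol, 0.6 kcal/mol from its barrier at ωB97M-V/def2-TZVP; taken as it is, the barrier at B3LYP-D3(BJ)/def2-SVP misses that at ωB97M-V/def2-TZVP by 2.7 kcal/mol; this step is one of the 363 steps counted.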